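Start with what the drawing shows. In `CN(C)C(=O)[C@H]1C[C@H:5]2[CH:2]=[N:7][C@@H:3]1[N:6]=[N:9]2`, C3 and C5 are bridgeheads, and three bridges of two atoms each join them. One bridge is the double bond between N6 and N9. A second is the double bond between C2 and N7. The third is a methylene group joined to a carbon that bears the dimethylamide group. That substituted carbon sits next to C3, and the methylene group sits next to C5. C3 therefore carries two nitrogens, N6 and N7, while C5 carries N9 and C2.

Which bonds have to change? C5-N9 breaks and N6-C3 breaks, and N6 and N9 leave as `[N:9]#[N:6]`, with N9-N6 rising to a triple bond. What stays behind is the six-membered ring of `CN(C)C(=O)[C@@H]1[CH:3]=[N:7][CH:2]=[CH:5]C1`. In it, C5-C2 rises to a double bond, C3-N7 rises to a double bond, and N7-C2 drops to a single bond.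

The saddle point and the minima on both sides were optimised at B3LYP-D3(BJ)/def2-SVP in the gas phase. Every other level here is a single point on those structures. Two things need to be known: how high is the barrier to losing nitrogen, and how far do its value and the reaction energy depend on the level named?

Barriers are counted from the reactant at its lowest located minimum; unless something else is named they are given in electronic energy, in the gas phase, at B3LYP-D3(BJ)/def2-SVP. The loss of nitrogen has a barrier in electronic energy above the reactant at its lowest located minimum at B3LYP-D3(BJ)/def2-SVP in the gas phase that comes to 8.0 kcal/mol. For the whole step, the calculation has a reaction energy in electronic energy between the separate, relaxed molecules of the two sides at B3LYP-D3(BJ)/def2-SVP in the gas phase that comes to -29.5 kcal/mol.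

That is still the word of a single level, so a sceptic changes one thing at a time. What does a new basis set alone do? The step now shows a barrier in electronic energy above the reactant at its lowest located minimum at B3LYP-D3(BJ)/6-31G(d)//B3LYP-D3(BJ)/def2-SVP in the gas phase that comes to 7.8 kcal/mol, along with a reaction energy in electronic energy between the separate, relaxed molecules of the two sides at B3LYP-D3(BJ)/6-31G(d)//B3LYP-D3(BJ)/def2-SVP in the gas phase that comes to -27.5 kcal/mol. In electronic energy in the gas phase, the change from B3LYP-D3(BJ)/def2-SVP to B3LYP-D3(BJ)/6-31G(d)//B3LYP-D3(BJ)/def2-SVP moves the barrier, counted from the reactant at its lowest located minimum, by 0.2 kcal/mol, which counts as about the same.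

And if the dispersion correction is removed as well? This leaves a barrier in electronic energy above the reactant at its lowest located minimum at B3LYP/6-31G(d)//B3LYP-D3(BJ)/def2-SVP in the gas phase that comes to 7.4 kcal/mol, beside a reaction energy in electronic energy between the separate, relaxed molecules of the two sides at B3LYP/6-31G(d)//B3LYP-D3(BJ)/def2-SVP in the gas phase that comes to -33.1 kcal/mol. In electronic energy in the gas phase, the change from B3LYP-D3(BJ)/def2-SVP to B3LYP/6-31G(d)//B3LYP-D3(BJ)/def2-SVP moves the barrier, counted from the reactant at its lowest located minimum, by 0.6 kcal/mol, which counts as about the same.

Next, return to the basis set of the geometry and replace the functional. What comes out? The answer is a barrier in electronic energy above the reactant at its lowest located minimum at PBE0-D3(BJ)/def2-SVP//B3LYP-D3(BJ)/def2-SVP in the gas phase that comes to 11.7 kcal/mol, with a reaction energy in electronic energy between the separate, relaxed molecules of the two sides at PBE0-D3(BJ)/def2-SVP//B3LYP-D3(BJ)/def2-SVP in the gas phase that comes to -21.5 kcal/mol. In electronic energy in the gas phase, the change from B3LYP-D3(BJ)/def2-SVP to PBE0-D3(BJ)/def2-SVP//B3LYP-D3(BJ)/def2-SVP raises the barrier, counted from the reactant at its lowest located minimum, by 3.7 kcal/mol.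

Two levels remain, and each changes both functional and basis set. What does the first of them give? It has a barrier in electronic energy above the reactant at its lowest located minimum at ωB97M-V/def2-TZVP//B3LYP-D3(BJ)/def2-SVP in the gas phase that comes to 11.7 kcal/mol, and for the two sides a reaction energy in electronic energy between the separate, relaxed molecules of the two sides at ωB97M-V/def2-TZVP//B3LYP-D3(BJ)/def2-SVP in the gas phase that comes to -32.9 kcal/mol. In electronic energy in the gas phase, the change from B3LYP-D3(BJ)/def2-SVP to ωB97M-V/def2-TZVP//B3LYP-D3(BJ)/def2-SVP raises the barrier, counted from the reactant at its lowest located minimum, by 3.7 kcal/mol.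

And the last? Here the step shows a barrier in electronic energy above the reactant at its lowest located minimum at ωB97X-D/def2-TZVP//B3LYP-D3(BJ)/def2-SVP in the gas phase that comes to 11.7 kcal/mol, and for the two sides a reaction energy in electronic energy between the separate, relaxed molecules of the two sides at ωB97X-D/def2-TZVP//B3LYP-D3(BJ)/def2-SVP in the gas phase that comes to -33.4 kcal/mol. In electronic energy in the gas phase, the change from B3LYP-D3(BJ)/def2-SVP to ωB97X-D/def2-TZVP//B3LYP-D3(BJ)/def2-SVP raises the barrier, counted from the reactant at its lowest located minimum, by 3.8 kcal/mol.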